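In `Cc1cccc(-[n:4]2[n:1][c:6](C)[o:5][c:9]2=O)c1>>Cc1cccc([N-:4][N+:1]#[C:6]C)c1.O=[C:9]=[O:5]`, what becomes of the ring when C6-O5 and N4-C9 break, and how high is the barrier of that step? The step drawn here, read from left to right, is a loss of carbon dioxide from a 1,3,4-oxadiazol-2(3H)-one to a nitrile imine. The reactant `Cc1cccc(-[n:4]2[n:1][c:6](C)[o:5][c:9]2=O)c1` has at its core a five-membered ring of two nitrogen atoms, one oxygen atom and two carbon atoms. Going round that ring, the atoms are N4, N1, C6, O5 and C9, and C9 closes back on N4. N4 carries a benzene ring, with a methyl group meta to the point of attachment. N1 carries no substituent and no hydrogen. C6 carries a methyl group and stands between N1 and O5. C9 stands between O5 and N4 and carries a carbonyl oxygen outside the ring. Two ring bonds must break: C6-O5 joins the methyl-bearing carbon to the ring oxygen, and N4-C9 joins the aryl-bearing nitrogen to the carbonyl carbon. Cutting both divides the ring into two fragments, N4, N1 and C6 in one, C9 and O5 in the other. No new bond joins atoms that were apart. The fragment holding C9 and O5 is `O=[C:9]=[O:5]`, in which C9 has double bonds to O5 and to its carbonyl oxygen. The other fragment is the open chain `C[C:6]#[N+:1][N-:4]c1cccc(C)c1`: C6, still bearing its methyl group, has a triple bond to N1, which carries a formal positive charge, and N4, still bearing its aryl ring and bound to N1, carries a formal negative charge. Geometries from B3LYP-D3(BJ)/def2-SVP; on them electronic energies in the gas phase, barriers from the reactant at its lowest located minimum. The barrier of this step: 54.3 kcal/mol at B3LYP-D3(BJ)/def2-SVP; 51.8 kcal/mol at B3LYP-D3(BJ)/def2-TZVP; the move, -2.5 kcal/mol. For that change the class's median is -2.6 kcal/mol over 54 steps computed alike; eight of ten lie between -3.3 kcal/mol and -2.5 kcal/mol; this step lies at the upper edge of that span. The barrier at B3LYP-D3(BJ)/def2-SVP with the class's median added came within 0.7 kcal/mol of the barrier at B3LYP-D3(BJ)/def2-TZVP in eight of ten or more of these steps: allow for as much on a next step of the class. For this step too the sum came within the allowance: 51.7 kcal/mol, 0.1 kcal/mol from its barrier at B3LYP-D3(BJ)/def2-TZVP; without the median added the miss is 2.5 kcal/mol; this step is itself among the 54 steps counted.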